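Look at what sits on the reacting atoms in this reaction, as drawn: `Br[c:2]1[cH:3][cH:1]o[cH:6]1.COC(=O)[C:8](Cl)=[CH2:4]>>COC(=O)[C@@:8]1(Cl)[C@@H:6]2O[C@@H:1]([CH:3]=[C:2]2Br)[CH2:4]1`. As drawn, from left to right, this step is a Diels-Alder reaction.

Start with the left-hand molecule, `Br[c:2]1[cH:3][cH:1]o[cH:6]1`. What is it? It is a furan carrying one bromine. Going round the five-membered ring, you meet C1, C3, C2 and C6, and the ring oxygen closes the loop between C6 and C1. C1 and C6 are the two carbons bonded to that oxygen, and each bears one hydrogen. C3 also bears a hydrogen. C2 bears the bromine and stands right next to C6, so the halogen sits beside one of the two carbons that take a new bond.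

Now the partner, `[CH2:4]=[C:8](Cl)C(=O)OC`. What does it offer? An alkene with very different ends. C4 is a methylene end with two hydrogens. C8 carries a chlorine and the methyl ester group, so one alkene carbon holds both substituents.

Which bonds change? Two new carbon-carbon bonds form. C1-C4 forms between a hydrogen-bearing furan carbon and the methylene end. C6-C8 forms between the neighbour of the bromine-bearing carbon and the carbon with the chlorine and the ester. Inside the furan, C1-C3 drops to a single bond, C2-C6 drops to a single bond, and C3-C2 rises to a double bond. In the partner, C4-C8 drops to a single bond.

What is new in the product? A six-membered carbon ring, bridged by the oxygen between C1 and C6, with the bromine now on a ring double bond and the chlorine and ester on C8.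

Geometries from B3LYP-D3(BJ)/def2-SVP; on them electronic energies in the gas phase, barriers from the separated molecules. From B3LYP-D3(BJ)/def2-SVP to ωB97M-V/def2-TZVP this step's barrier goes from 13.1 kcal/mol to 17.7 kcal/mol: by +4.6 kcal/mol. Eight of ten of the 3,831 steps of its class computed alike show a move between +4.2 kcal/mol and +8.0 kcal/mol, with a median of +6.7 kcal/mol: this step lies inside that span. What to allow for on a next step of this class computed alike: 2.5 kcal/mol around the barrier at B3LYP-D3(BJ)/def2-SVP with the class's median added, as in eight of ten or more of these steps. This step's own sum, 19.8 kcal/mol, misses its barrier at ωB97M-V/def2-TZVP by 2.1 kcal/mol: within the allowance.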